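Let us go through this case together, so keep your eye on the reaction: `OC[C:5](/[CH:2]=[CH:7]\[CH:3]=[CH2:1])=[CH2:8]>>OC[C:5]1=[CH:2][CH:7]=[CH:3][CH2:1][CH2:8]1`. The forecaster's first thought: the cis geometry of the central double bond should already be in place, and no isomerization would be needed. The step drawn here, read from left to right, is a 6 pi electrocyclic ring closure.

What can you read off the drawing by yourself? The two methylene ends of the chain are C1 and C8, and C1-C8 forms. C1-C3, C7-C2 and C5-C8 each drop to a single bond. C3-C7 and C2-C5 each rise to a double bond. The product as drawn holds a six-membered ring. The hydroxymethyl group stands on C5, an inner carbon of the chain.

What does that group do to the climb? The forecaster reasoned that it would exert a slight influence at most, and that it would take no part in forming the new bond. How high should the barrier be, then? It expected a barrier close to that of the parent chain without the group, with one further small cost for freezing the flexible chain into a folded shape. Where should the saddle point sit? The forecaster judged that the bonding changes should be rather even, and that the saddle point would stand near the middle of the path. It reasoned that C1-C8 would still be long at that point, since bond formation should be only partly advanced.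

Now you can turn to the calculation. The saddle point it locates has a single imaginary frequency of 523i cm-1. How high does that point stand? Keep one convention in mind from here on: unless something else is named, barriers are counted from the minimum at the reactant end of the path and given in free energy (harmonic, 1 M), in the gas phase, at ωB97M-V/def2-TZVP//B3LYP-D3(BJ)/def2-SVP. For this closure the calculation gives a barrier of 23.5 kcal/mol at ωB97M-V/def2-TZVP//B3LYP-D3(BJ)/def2-SVP in the gas phase, in free energy (harmonic, 1 M), above the minimum at the reactant end of the path. The blind forecast of 29.0 kcal/mol for the barrier in free energy (harmonic, 1 M) above the minimum at the reactant end of the path at ωB97M-V/def2-TZVP//B3LYP-D3(BJ)/def2-SVP in the gas phase proved 5.5 kcal/mol too high. And what lies on the far side of the saddle point? The whole step comes with a reaction energy of -24.2 kcal/mol at ωB97M-V/def2-TZVP//B3LYP-D3(BJ)/def2-SVP in the gas phase, in free energy (harmonic, 1 M), between the minima at the two ends of the path.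

Next, look at the bond that closes the ring. The optimised saddle point has C1-C8 measuring 2.28 Å at the transition state. The forecast of 2.20 Å for C1-C8 proved 0.08 Å too short, which counts as a hit. The finished ring has C1-C8 measuring 1.53 Å at the product end of the path.

What about the electrons at the two ends of the chain, and how far have the bonds come? Charges are IAO charges and bond orders are Wiberg bond orders in the IAO basis, at B3LYP-D3(BJ)/def2-SVP. The two ends start out with a charge of -0.28 e on C1 at the reactant end of the path and a charge of -0.29 e on C8. Then come a charge of -0.27 e on C1 at the transition state and a charge of -0.28 e on C8. Now the bonds themselves. C1-C8 has made 40% of its change in bond order, with C1-C8 with a bond order of 0.42. The two bonds drawn single in the reactant show C3-C7 with a bond order of 1.42 and C2-C5 with a bond order of 1.39. The three bonds drawn double in the reactant show C1-C3 with a bond order of 1.49, C7-C2 with a bond order of 1.44 and C5-C8 with a bond order of 1.45. Along the path the bonds change in one stage. The blind forecast that the transition state would be central holds: the saddle point is central.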